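Two structures, one arrow, and I start from them: `CCC/[N:7]=[CH:5]/[N:6](CC)[C:2](C)=O>>CCC[N:7](/[CH:5]=[N:6]/CC)[C:2](C)=O`. As drawn, from left to right, this step is a 1,3-shift of an acyl group between the two nitrogens of an amidine.

The forecaster thought of the two nitrogens from the start. It reasoned that a propyl group on N7 and an ethyl group on N6 would be very similar substituents. The forecaster inferred that reactant and product should be almost equal in energy. It concluded that the transition state should be essentially symmetric, with the acyl carbon midway between the two nitrogens.

Now I read the drawing for myself, one atom at a time. C2 carries a methyl group and a carbonyl oxygen. In the reactant C2 is bonded to N6. In the product C2 is bonded to N7. C5 carries one hydrogen and joins the two nitrogens. So C2-N7 forms and C2-N6 breaks. C5-N7 drops to a single bond, and N6-C5 rises to a double bond. That settles what has to change. I commit to that and go back to the forecast.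

The forecaster pictured C2, N6, C5 and N7 in one small ring at the transition state. It thought that C2 would be partly bonded to both nitrogens at that point. The two partial bonds should have nearly the same length. The forecaster reasoned that the small acyl carbon and the tight ring should pull both bonds in a little. The cost was expected to come from three places: the small ring, the weakening of the amide link as C2-N6 stretches, and a partial disruption of the amidine conjugation. The forecaster judged that the step should be feasible but slow.

That is the whole forecast. Now I go to the calculation, one question at a time. Energies come first, and I fix their convention. The setting, unless another is named: free energy (low modes after Grimme, 1 atm), ωB97M-V/def2-TZVP//B3LYP-D3(BJ)/def2-SVP, the gas phase, with a barrier measured from the minimum at the reactant end of the path.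

What separates the two ends of the path? The calculation gives a reaction energy of 0.1 kcal/mol at ωB97M-V/def2-TZVP//B3LYP-D3(BJ)/def2-SVP in the gas phase, in free energy (low modes after Grimme, 1 atm), between the minima at the two ends of the path.

How high is the pass between them? Here I find a barrier of 36.5 kcal/mol at ωB97M-V/def2-TZVP//B3LYP-D3(BJ)/def2-SVP in the gas phase, in free energy (low modes after Grimme, 1 atm), above the minimum at the reactant end of the path. The blind forecast of 29.0 kcal/mol for the barrier in free energy (low modes after Grimme, 1 atm) above the minimum at the reactant end of the path at ωB97M-V/def2-TZVP//B3LYP-D3(BJ)/def2-SVP in the gas phase was 7.5 kcal/mol too low.

I move on to geometry, and I take the breaking bond to begin with. The starting structure has C2-N6 measuring 1.41 Å at the reactant end of the path. The optimised saddle point has C2-N6 measuring 1.77 Å at the transition state. The forecast of 1.95 Å for C2-N6 was 0.18 Å too long.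

Now the forming bond. The same saddle point has C2-N7 measuring 1.70 Å. The forecast of 1.95 Å for C2-N7 was 0.25 Å too long. The product structure has C2-N7 measuring 1.41 Å at the product end of the path. I put the two partial bonds side by side: C2-N7 at the transition state, 1.70 Å, is shorter than C2-N6, 1.77 Å.

What motion carries the molecule over the pass? The saddle point has a single imaginary frequency of 299i cm-1. C2-N7 makes up 39% of the stretching of the two forming and breaking bonds in the imaginary mode, and C2-N6 makes up 61% of the stretching of the two forming and breaking bonds in the imaginary mode.

Next I want the electrons, and I need the meaning of my terms. Bond orders are Wiberg bond orders in the IAO basis and charges are IAO charges, at B3LYP-D3(BJ)/def2-SVP.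

I take the atoms one by one, each from its start to the saddle point. The acyl carbon has 0.43 e on C2 at the reactant end of the path, then 0.45 e on C2 at the transition state. The departing nitrogen has -0.17 e on N6 at the reactant end of the path, then -0.25 e on N6 at the transition state. The receiving nitrogen has -0.33 e on N7 at the reactant end of the path, then -0.23 e on N7 at the transition state.

Now the bonds themselves. The acyl carbon shows C2-N7 with a bond order of 0.62 and C2-N6 with a bond order of 0.54. The amidine core shows N6-C5 with a bond order of 1.48 and C5-N7 with a bond order of 1.44.

How much of the change is done at the saddle point? I go through the two bonds to C2 in turn. C2-N7 has covered 56% of the way to its product bond order. C2-N6 has covered 52% of the way to its product bond order. On average the two forming and breaking bonds stand at 54% of their change in bond order. The calculation also has a synchronicity of 0.96 at the transition state. The blind forecast that the transition state would be central holds: the transition state is central.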